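Take the ring of five atoms at the saddle point of this step, `C[CH:5](C)[S:3][S@@:9](Cc1ccccc1)=[O:1]>>C[C:5](C)=[S:3].c1ccc(C[S:9][OH:1])cc1`: H5, C5, S3, S9 and O1. On the left, C5 carries two methyl groups and H5, S3 joins C5 to S9, and S9 holds O1 and a benzyl group. Reading across to the right, H5-C5 breaks, H5-O1 forms and S3-S9 breaks. C5-S3 rises to a double bond and S9-O1 drops to a single bond. So one molecule gives two, `CC(C)=S` and `OSCc1ccccc1`. The step drawn here, read from left to right, is a syn elimination of a thiosulfinate over five centres, giving a thiocarbonyl compound and a sulfenic acid.

The saddle point and the minima on both sides were optimised at B3LYP-D3(BJ)/def2-SVP; every other level here is a single point on those structures. How high is this barrier, and how far does the number differ from one level to another? What does the whole step cost or pay? Unless the sentence names something else, read every energy as electronic energy at B3LYP-D3(BJ)/def2-SVP in the gas phase and every barrier as measured from the reactant at its lowest located minimum.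

On the structures as optimised, the calculation puts the step at an 18.0 kcal/mol barrier in electronic energy above the reactant at its lowest located minimum at B3LYP-D3(BJ)/def2-SVP in the gas phase. Take the single points one at a time. The round opens with a 17.2 kcal/mol barrier in electronic energy above the reactant at its lowest located minimum at B3LYP/def2-SVP//B3LYP-D3(BJ)/def2-SVP in the gas phase. Next comes a 21.6 kcal/mol barrier in electronic energy above the reactant at its lowest located minimum at B3LYP/6-31G(d)//B3LYP-D3(BJ)/def2-SVP in the gas phase. Then this step stands at a 22.4 kcal/mol barrier in electronic energy above the reactant at its lowest located minimum at B3LYP-D3(BJ)/6-31G(d)//B3LYP-D3(BJ)/def2-SVP in the gas phase. The remaining two names give a 21.1 kcal/mol barrier in electronic energy above the reactant at its lowest located minimum at ωB97X-D/def2-SVP//B3LYP-D3(BJ)/def2-SVP in the gas phase and a 28.2 kcal/mol barrier in electronic energy above the reactant at its lowest located minimum at M06-2X/def2-TZVP//B3LYP-D3(BJ)/def2-SVP in the gas phase.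

Now the balance between the two sides of the step. The optimised structures give a 13.9 kcal/mol reaction energy in electronic energy between the separate, relaxed molecules of the two sides at B3LYP-D3(BJ)/def2-SVP in the gas phase. The single points begin with a 3.0 kcal/mol reaction energy in electronic energy between the separate, relaxed molecules of the two sides at B3LYP/def2-SVP//B3LYP-D3(BJ)/def2-SVP in the gas phase, and beside it stands a 5.1 kcal/mol reaction energy in electronic energy between the separate, relaxed molecules of the two sides at B3LYP/6-31G(d)//B3LYP-D3(BJ)/def2-SVP in the gas phase. Next come a 16.0 kcal/mol reaction energy in electronic energy between the separate, relaxed molecules of the two sides at B3LYP-D3(BJ)/6-31G(d)//B3LYP-D3(BJ)/def2-SVP in the gas phase and a 10.2 kcal/mol reaction energy in electronic energy between the separate, relaxed molecules of the two sides at ωB97X-D/def2-SVP//B3LYP-D3(BJ)/def2-SVP in the gas phase. The round closes with a 16.2 kcal/mol reaction energy in electronic energy between the separate, relaxed molecules of the two sides at M06-2X/def2-TZVP//B3LYP-D3(BJ)/def2-SVP in the gas phase.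

Anyone picking up a barrier from a paper needs to know how far it shifts with its level, so back to the barriers, each held against the level that made the structures. As for the dispersion term, at B3LYP-D3(BJ)/def2-SVP, in electronic energy, the D3(BJ) dispersion term moves the barrier, counted from the reactant at its lowest located minimum, by 0.8 kcal/mol: the two values count as about the same. Among the single points, the next in line is this one: set against B3LYP-D3(BJ)/def2-SVP, B3LYP/6-31G(d)//B3LYP-D3(BJ)/def2-SVP raises the barrier, counted from the reactant at its lowest located minimum, by 3.6 kcal/mol; both barriers are in electronic energy in the gas phase. Its partner carrying the dispersion term has a shift of its own: set against B3LYP-D3(BJ)/def2-SVP, B3LYP-D3(BJ)/6-31G(d)//B3LYP-D3(BJ)/def2-SVP raises the barrier, counted from the reactant at its lowest located minimum, by 4.4 kcal/mol; both barriers are in electronic energy in the gas phase. For the next name in the round, set against B3LYP-D3(BJ)/def2-SVP, ωB97X-D/def2-SVP//B3LYP-D3(BJ)/def2-SVP raises the barrier, counted from the reactant at its lowest located minimum, by 3.1 kcal/mol; both barriers are in electronic energy in the gas phase. And for the closing name, set against B3LYP-D3(BJ)/def2-SVP, M06-2X/def2-TZVP//B3LYP-D3(BJ)/def2-SVP raises the barrier, counted from the reactant at its lowest located minimum, by 10.2 kcal/mol; both barriers are in electronic energy in the gas phase.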